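`C[Si](C)(C)O/[CH:4]=[CH:9]/[CH2:2][Si:6](F)(F)F>>C[Si](C)(C)O[C@@H:4]([CH:9]=[CH2:2])[Si:6](F)(F)F`

`F[Si:6](F)(F)[CH2:2]/[CH:9]=[CH:4]/c1cccnc1>>F[Si:6](F)(F)[C@@H:4](c1cccnc1)[CH:9]=[CH2:2]`

Each of the two reactions drawn here, read from left to right, is a 1,3-silyl shift of an allylsilane.

One change separates the two structures: the group on C4. In the trimethylsiloxy member, C4 carries an oxygen, and that oxygen carries a silicon with three methyl groups. In the 3-pyridyl member, C4 carries a pyridine ring, attached through the ring carbon meta to the ring nitrogen. Keep the two silicons apart in the trimethylsiloxy member: only Si6 takes part in the bond changes.

The rest of each reactant is identical. There is a three-carbon chain, C2, C9 and C4, with the double bond drawn between C9 and C4. C2 is a methylene carbon bearing Si6, and Si6 carries three fluorines.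

In both reactions, the Si6-C4 bond forms and the Si6-C2 bond breaks. In the same step, C9-C4 drops to a single bond and C2-C9 rises to a double bond.

The changed group therefore sits directly on an atom that gains a bond. It is attached to C4, the carbon that receives Si6. Each product ends in a vinyl group, with C2 as its terminal methylene. C4 is now a stereocentre bearing hydrogen, the changed group, the trifluorosilyl group and that vinyl group.

The geometries come from B3LYP-D3(BJ)/def2-SVP for both kinds of energy, the harmonic frequencies from the same level; gaps of 1.0 kcal/mol or less are left uncalled; a barrier means, for both members, the height above the reactant at its lowest located minimum; every barrier below is computed at B3LYP-D3(BJ)/def2-SVP in the gas phase; for the free energies every molecule counts as an ideal gas at 1 atm and 298.15 K.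

In electronic energy the barrier is 49.4 kcal/mol for the trimethylsiloxy member and 47.6 kcal/mol for the 3-pyridyl member; the 3-pyridyl member's is the lower by 1.8 kcal/mol.

The trimethylsiloxy member's barrier stands at 50.6 kcal/mol and the 3-pyridyl member's at 49.0 kcal/mol in free energy; the 3-pyridyl member's is the lower by 1.6 kcal/mol.

From electronic energy to free energy the trimethylsiloxy member's barrier moves by +1.2 kcal/mol and the 3-pyridyl member's by +1.4 kcal/mol; with its sign, as the 3-pyridyl member's barrier less the trimethylsiloxy member's, the gap reads -1.8 kcal/mol and then -1.6 kcal/mol: a move of 0.2 kcal/mol.

Over 245 counted pairs, made of 186 reactions of this class, a gap moves by 0.3 kcal/mol in the median where a barrier moves by 0.4 kcal/mol (sizes alone), and by 0.6 kcal/mol or less in eight pairs of ten; the order that is called in electronic energy, in 158 pairs, stands in free energy in 145, is turned round in none and is too close to call in 13; this pair is one of those counted.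

With a further pair of the class in view, the gap in free energy is usually found within 0.6 kcal/mol of the gap in electronic energy; a barrier by itself moves by 0.4 kcal/mol in the median, more than a gap (0.3 kcal/mol) but less than twice as far; how true the harmonic treatment is lies outside these numbers.

Here the gap moves by 0.2 kcal/mol, which is within the allowance of 0.6 kcal/mol; and the order stands: the lower barrier is the 3-pyridyl member's in electronic energy and in free energy.

How often such an estimate holds was counted on some computed cases of the class; for further cases it may hold less often.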